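What happens to the bonds in the step `[CH:4]#[N+:3][S-:8].C[N:9]=[CH2:2]>>C[N:9]1[S:8][N:3]=[CH:4][CH2:2]1`, and what sits at its reacting atoms?

As drawn, from left to right, this step is a 1,3-dipolar cycloaddition of a nitrile sulfide to an imine. This way round is one of two ways in which these two partners could add; calculation alone does not settle which way such partners take in an experiment.

The nitrile sulfide `[CH:4]#[N+:3][S-:8]` has C4 at one end, carrying one hydrogen, and S8 at the other, carrying a formal negative charge; the formal positive charge stands on the middle atom, N3. The imine `[CH2:2]=[N:9]C` has a methylene end at C2 and a methyl group on N9, and a double bond joins these two atoms. The product `C[N:9]1[CH2:2][CH:4]=[N:3][S:8]1` is a ring of five atoms. On the product side, C4-C2 is a new bond, joining the carbon end of the nitrile sulfide to the methylene end of the imine. S8-N9 is a new bond as well, joining the sulfur end to the imine nitrogen. Two bonds form and none breaks outright. What is gone lies in the multiple bonds: C4-N3, drawn triple in the nitrile sulfide, is drawn double in the product, and C2-N9 drops to a single bond. The formal charges on N3 and S8 are gone on the product side.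

Both reaction energies are taken between the separate, relaxed molecules of the two sides, the reactant side's energy being taken off the product side's; throughout this class two molecules become one; a single level serves throughout, B3LYP-D3(BJ)/def2-SVP in the gas phase, for geometries and harmonic frequencies too; 298.15 K, every species an ideal gas at 1 atm. The electronic reaction energy of this step, -32.1 kcal/mol, becomes -15.8 kcal/mol in free energy: the correction amounts to +16.3 kcal/mol. By itself the entropy term is +13.2 kcal/mol: of two molecules' translation and rotation only one molecule's is left in the product; beside the entropy term stands +3.1 kcal/mol of zero-point energy and thermal enthalpy. Leaving the class aside and counting all 22,021 computed steps in which two molecules become one, none larger than 28 non-hydrogen atoms, the corrections have their median at +18.1 kcal/mol; +16.1 kcal/mol to +19.7 kcal/mol holds four in five; for a similar step of a class not counted here: add 18.1 kcal/mol to its electronic reaction energy; margin 2.0 kcal/mol. That margin comes from the classes counted, most of them cycloadditions, and does not hold for every class: many steps that join two molecules add only about 15 kcal/mol. In this one class 69 steps are counted: median correction +17.5 kcal/mol, four fifths of them between +15.9 kcal/mol and +18.8 kcal/mol; this step's own correction lies inside that range. The class's rule gives a further step's reaction energy in free energy as its electronic reaction energy plus 17.5 kcal/mol, give or take 1.6 kcal/mol, that range's farthest reach from its median; a margin here is on the correction alone, not on the reaction energy's own accuracy. The coarser rule, worked on this step, gives -14.0 kcal/mol where the calculation has -15.8 kcal/mol: 1.8 kcal/mol apart, inside the coarser rule's margin of 2.0 kcal/mol. The class's rule on this step: -32.1 kcal/mol plus 17.5 kcal/mol gives -14.6 kcal/mol, 1.2 kcal/mol from the computed -15.8 kcal/mol, inside the class's margin of 1.6 kcal/mol; the nearer estimate is the class's. With the geometries unchanged, a better level, ωB97M-V/def2-TZVP, gives this step an electronic reaction energy of -40.8 kcal/mol.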